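The diene `[CH2:6]=[CH:5][C:9](=[CH2:7])OC` carries a methoxy group on C9, an inner carbon of its four-carbon chain; C6 and C7 are the unsubstituted methylene ends, and C5 bears only hydrogen. The partner `N#C/[CH:2]=[CH:1]/Cl` has a cyano group on C2 and a chlorine on C1, on opposite sides of the double bond.

What has to happen is read from the product `CO[C:9]1=[CH:5][CH2:6][C@@H:1](Cl)[C@H:2](C#N)[CH2:7]1`. C6-C1 forms and C7-C2 forms, which closes a six-membered carbon ring. C6-C5, C9-C7 and C1-C2 each drop to a single bond, and C5-C9 rises to a double bond. The calculated saddle point is the exo one, with six reacting atoms in its ring.

How high should the climb be? The forecaster reasoned that the methoxy group pushes electron density toward C7 and that the cyano group and the chlorine both pull it away from the other partner. It thought that this pairing should be a good one and expected the barrier of a dienophile with one activating group. For the reaction energy, the forecaster argued that two pi bonds are traded for two sigma bonds, so the step should release much energy. It expected somewhat less than for an unsubstituted case because the conjugation of the reactants would be partly retained, a mistaken reason, since it is the part lost, not the part retained, that lessens the energy released.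

A convention comes before any number: energies are given in electronic energy at ωB97M-V/def2-TZVP//B3LYP-D3(BJ)/def2-SVP in the gas phase, unless something else is named, and a barrier is counted from the separated molecules. For this saddle point the calculation finds a 22.4 kcal/mol barrier in electronic energy above the separated molecules at ωB97M-V/def2-TZVP//B3LYP-D3(BJ)/def2-SVP in the gas phase. The blind forecast of 18.0 kcal/mol for the barrier in electronic energy above the separated molecules at ωB97M-V/def2-TZVP//B3LYP-D3(BJ)/def2-SVP in the gas phase was 4.4 kcal/mol too low. On the other side of the saddle point stands a reaction energy in electronic energy between the separate, relaxed molecules of the two sides at ωB97M-V/def2-TZVP//B3LYP-D3(BJ)/def2-SVP in the gas phase that comes to -49.8 kcal/mol. As to that quantity, the blind forecast of -40.0 kcal/mol for the reaction energy in electronic energy between the separate, relaxed molecules of the two sides at ωB97M-V/def2-TZVP//B3LYP-D3(BJ)/def2-SVP in the gas phase was 9.8 kcal/mol too high.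

What does the kind of energy do to the climb? With the vibrations included, going from electronic energy to electronic energy with zero-point energy at B3LYP-D3(BJ)/def2-SVP in the gas phase raises the barrier, counted from the separated molecules, by 1.5 kcal/mol. Next, going from electronic energy to enthalpy at B3LYP-D3(BJ)/def2-SVP in the gas phase moves the barrier, counted from the separated molecules, by 0.7 kcal/mol, which counts as about the same. The free energy is another matter: going from electronic energy to free energy (harmonic, 1 atm) at B3LYP-D3(BJ)/def2-SVP in the gas phase raises the barrier, counted from the separated molecules, by 14.5 kcal/mol.

Soft vibrations can be treated differently. After Grimme, the entropy of each vibration lies between that of a harmonic oscillator and that of a free rotor, nearer the rotor the softer the vibration, while zero-point energy and enthalpy stay harmonic. With this treatment the result is a 37.5 kcal/mol barrier in free energy (low modes after Grimme, 1 atm) above the separated molecules at ωB97M-V/def2-TZVP//B3LYP-D3(BJ)/def2-SVP in the gas phase.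

The standard state is the next choice. The harmonic treatment yields a 35.0 kcal/mol barrier in free energy (harmonic, 1 M) above the separated molecules at ωB97M-V/def2-TZVP//B3LYP-D3(BJ)/def2-SVP in the gas phase.

What do other levels say on the same geometries? Side by side, keeping the structures of the saddle point and of the minima on both sides as B3LYP-D3(BJ)/def2-SVP gave them, the barrier in electronic energy above the separated molecules in the gas phase is 15.8 kcal/mol at B3LYP-D3(BJ)/def2-SVP, 24.4 kcal/mol at B3LYP/6-31G(d), 18.9 kcal/mol at B3LYP-D3(BJ)/def2-TZVP, 23.4 kcal/mol at ωB97X-D/def2-TZVP and 22.4 kcal/mol at ωB97M-V/def2-TZVP.

Last comes the medium. For the one solvent, going from the gas phase to the SMD (solvation model based on density) continuum model of acetonitrile at B3LYP-D3(BJ)/def2-SVP, in electronic energy, moves the barrier, counted from the separated molecules, by 1.0 kcal/mol, which counts as about the same. For the other, going from the gas phase to the SMD (solvation model based on density) continuum model of toluene at B3LYP-D3(BJ)/def2-SVP, in electronic energy, moves the barrier, counted from the separated molecules, by 0.4 kcal/mol, which counts as about the same.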